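To make and break in `N/N=[C:4](\N)[C:3](N)(O)[C-:8]=[NH2+:5]>>N/N=[C:4](N)/[C:8]([NH2:5])=[C:3](/N)O`: C4-C8 forms, C3-C4 breaks. The steps classed with this one are steps that start from one molecule, taken from a public data set and computed anew; they share one pattern of bonds with it: a carbon-carbon bond forms, a carbon-carbon bond breaks, a carbon-carbon single bond becomes a double bond and a carbon-nitrogen double bond becomes a single bond. The sorting looks at the changing bonds and at which of them share an atom, at nothing beyond in the molecule; the members hold up to 9 non-hydrogen atoms.

Reactant, atom by atom. C3 is a saturated carbon with four single bonds: to an amino group, a hydroxyl group, C4 and C8. C4 carries an amino group and a double bond to a nitrogen, and that nitrogen bears a further amino group. C8 has two neighbours as drawn, C3 and N5, and a formal minus charge. N5 is double-bonded to C8, has two hydrogens and a formal plus charge, so the molecule is neutral overall, with the two charges on adjacent atoms.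

Now the changes. C4 trades C3 for C8 as its carbon partner. C8-N5 drops to a single bond. C3-C8 rises to a double bond. At the saddle point three of the four labelled atoms, C3, C4 and C8, form a ring, and N5 lies outside it. The product is uncharged: C8 now bears C4 and an amino group made from N5, and C3 bears its amino and hydroxyl groups on a carbon-carbon double bond.

Measured from the minimum at the reactant end of the path, the two barriers share one level, B3LYP-D3(BJ)/def2-SVP in the gas phase, which also gave geometries and harmonic frequencies; in this class one molecule passes through the saddle point. No vibration is ever at rest; what all of them keep at absolute zero is the zero-point energy, and its change enters the barrier. A correction of -2.0 kcal/mol leads from this step's barrier of 29.3 kcal/mol in electronic energy to 27.3 kcal/mol with zero-point energy. Among 114 steps of this class the correction runs from -2.2 kcal/mol to -1.3 kcal/mol in four cases of five, with -1.7 kcal/mol as its median; the step told here lies inside that range. An estimate for a further step of the class: its electronic barrier with 1.7 kcal/mol taken off, give or take 0.5 kcal/mol; at least four counted steps in five bear that out. Here: 27.6 kcal/mol with the median correction, 27.3 kcal/mol by the calculation: 0.3 kcal/mol apart, inside the margin.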